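`[CH2:5]1[CH:4]([CH2:8][CH2:9][N:7]([CH:6](C)C)[CH2:1]1)[c:3]1[cH:2]c(c2ccc(n(c2c1)-c1c(Cl)cccc1Cl)=O)-c1ccccc1Cl`

Look first at what hangs on the ring, and you will see what the motion has to carry. On N7 sits an isopropyl group, joined through C6. On C4 sits a quinolinone core, joined through C3, and that core bears a dichlorophenyl group on its ring nitrogen and a chlorophenyl group on its benzo ring.

`[CH2:5]1[CH:4]([CH2:8][CH2:9][N:7]([CH:6](C)C)[CH2:1]1)[c:3]1[cH:2]c(c2ccc(n(c2c1)-c1c(Cl)cccc1Cl)=O)-c1ccccc1Cl`

You can trace the moving part as the chain C9-C8-C4-C5-C1-N7, which runs round the piperidine ring and returns from N7 to C9. What kind of motion is this? No bond forms or breaks: this is a piperidine ring passing out of its chair. The chair is the one in which C3 on C4 is axial and C6 on N7 is equatorial. The path starts from this chair, which need not be the lower one. Behind both geometries and energies stands OrbMol v2 (a neural network potential).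

The forecaster judged this a deliberately poor chair, with the aryl group on C4 pressing its ring carbons against the axial hydrogens on C1 and C9, while the isopropyl group on N7 seemed likely to stay comfortably out of the way and add little. The forecaster reasoned that nitrogen, able to flatten and invert easily, softened the path compared with an all-carbon ring, and that carrying fewer substituents than a ring carbon removed some eclipsing. Starting from the usual cost for such a ring, the forecaster then took both the barrier and the twist-boat down from those values. The twisting, it argued, moved C3 toward a pseudo-equatorial position and released part of the strain already stored in the start. The forecaster judged that relief partial at the barrier, where eclipsing around C4, C5, C8 and C9 forced the aryl group past neighbouring hydrogens, and greater in the twist-boat. The distant chlorinated rings and the quinolinone core it treated as mere bulk that changed the energy hardly at all. It therefore committed to a barrier somewhat under the usual one and a twist-boat sitting only a short way above the start.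

Where does the ring go? From the chair the ring passes to a twist-boat. Numbers mean gas-phase electronic energy, counted from the starting minimum. The way there demands a climb of 10.7 kcal/mol to the saddle point. The barrier is that of one starting conformer. The second minimum sits 5.3 kcal/mol above the first, which leaves 5.4 kcal/mol for the reverse step. What does the nitrogen do meanwhile? The total of the bond angles around N7 moves from about 335° through 347° at the saddle to about 340°. And the ring as a whole? The ring's puckering amplitude reads 0.56 Å in the transition structure, against 0.57 Å in the chair and 0.75 Å in the twist-boat. Does the aryl group stay put? C4-C3 turns as well on the way. The potential imitates ωB97M-V with def2-TZVPD. How did the forecast fare? On the barrier the forecaster gave 8.5 kcal/mol, which is 2.2 kcal/mol too low. For end minus start the guess came to 3.5 kcal/mol, 1.8 kcal/mol too low. Other ways out of this chair, and the other chair, were not computed.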